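A: In `F[C:2]1=[CH:3][C@@H:5]([SiH3:6])[CH:1]=[CH:4]1>>F[C:2]1=[CH:4][C@H:1]([SiH3:6])[CH:5]=[CH:3]1`, the bond to make is Si6-C1 and the bond to break is Si6-C5.

B: Silicon changes carbon, then. Where do those two carbons stand?

A: C5 and C1 are neighbours in a five-membered ring of carbon atoms. In the reactant, C5 is the one saturated ring carbon, and it carries the silyl group and a hydrogen. C1 carries a hydrogen and is double-bonded to C4.

B: Silicon is arriving at a carbon that has a double bond. What becomes of the rest of the ring?

A: The reactant has its double bonds at C2-C3 and C1-C4, with C4-C2 as the single bond between them. On the product side, C5-C3 rises to a double bond and C4-C2 rises to a double bond. C1-C4 drops to a single bond and C2-C3 drops to a single bond.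

B: Which carbon is saturated in the product?

A: C1 now carries the silyl group and a hydrogen, and C5 is double-bonded to C3. Si6 keeps its three hydrogens on both sides.

B: And the fluorine?

A: It stays on C2, and no bond to it changes. C2 is joined to C3 and C4, and those two are joined to C5 and C1.

B: Drop the labels and set `FC1=C[C@@H]([SiH3])C=C1` beside `FC1=C[C@H]([SiH3])C=C1`. What is left to tell them apart?

A: The connectivity is identical, and the two drawn molecules differ in the configuration at the ring carbon bearing the silyl group. They are mirror images as drawn.

B: How high is the pass for silicon between C5 and C1?

A: Energies are electronic, at B3LYP-D3(BJ)/def2-SVP; the barrier is counted from the minimum at the reactant end of the path; each number in a solvent rests on single points at the gas-phase geometries and is set against the gas phase; 0.5 kcal/mol or less counts as about the same. The calculation finds a barrier of 14.9 kcal/mol in the gas phase for the passage of Si6 from C5 to C1.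

B: Acetonitrile lowers the barrier by 0.5 kcal/mol in the conductor-like model and lowers it by 0.5 kcal/mol in SMD: both count as about the same as in the gas phase.

A: Toluene lowers the barrier by 0.3 kcal/mol in the conductor-like model and lowers it by 0.2 kcal/mol in SMD: both count as about the same as in the gas phase.

B: Between the two solvents in the conductor-like model the barrier differs by 0.2 kcal/mol, which counts as about the same.

A: By charge is meant the IAO charge. The labelled atoms are the ring carbons C1 to C5 and the silicon Si6, and at them Si6-C1 forms, Si6-C5 breaks, C5-C3 and C4-C2 rise to double bonds, and C1-C4 and C2-C3 drop to single bonds.

B: The labelled atoms bear about as much charge, whatever its sign, at the transition state as at the reactant end of the path. In every 100 steps computed alike whose labelled atoms bear about as much charge, signs aside, at the transition state, acetonitrile in the conductor-like model lowers the barrier in 51, raises it in 16 and leaves it about the same in 33: this step belongs to the 33 with about the same barrier; in SMD acetonitrile leaves this step's barrier about the same.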